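`C/[C:9](C1OCCO1)=[S+:5]\[O-:3].OC[C:1]#[CH:6]`

Question: how high is the barrier of the step below at each level of theory, and what does going to each level do to it?

The ring of five reacting atoms at the saddle point runs through C9, S5, O3, C6 and C1, in the step `C/[C:9](C1OCCO1)=[S+:5]\[O-:3].OC[C:1]#[CH:6]>>C[C@:9]1(C2OCCO2)[S:5][O:3][CH:6]=[C:1]1CO`. The step drawn here, read from left to right, is a 1,3-dipolar cycloaddition of a sulfine (a thiocarbonyl oxide) to an alkyne. This sulfine has two forms, and this step starts from the one with the larger group on carbon across from the oxygen; its barrier and reaction energy count from that form alone.

Now the structures. In the sulfine, C9 carries a methyl group and a dioxolane ring and is double-bonded to S5. S5 bears a formal positive charge, and O3, attached to it, bears a formal negative charge. In the alkyne, C1 carries the hydroxymethyl group and C6 carries a hydrogen. Two bonds form: C9-C1 and O3-C6. C9-S5 drops to a single bond. C1-C6, the triple bond of the alkyne, is drawn double in the product. The drawn product has C9, S5, O3, C6 and C1 joined in a ring, with the methyl group and the dioxolane ring on C9 and the hydroxymethyl group on C1.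

The saddle point and the minima on both sides were optimised at B3LYP-D3(BJ)/def2-SVP, and every other level in this answer is a single point on those geometries. Here the level is B3LYP-D3(BJ)/def2-SVP in the gas phase, energies are told in electronic energy and a barrier is measured from the separated molecules, save where something else is named. Two questions are open. What does each single-point level do to the barrier? And what height does the barrier then have at each one?

Take the shifts in turn. Two of the single-point levels keep the basis set of the optimisation. With one of them, going from B3LYP-D3(BJ)/def2-SVP to B3LYP/def2-SVP//B3LYP-D3(BJ)/def2-SVP, in electronic energy in the gas phase, raises the barrier, counted from the separated molecules, by 9.9 kcal/mol. With the other, going from B3LYP-D3(BJ)/def2-SVP to PBE0-D3(BJ)/def2-SVP//B3LYP-D3(BJ)/def2-SVP, in electronic energy in the gas phase, moves the barrier, counted from the separated molecules, by 0.1 kcal/mol: the two values count as about the same.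

The remaining three levels change the basis set as well, and two of these share a functional. On one basis set, going from B3LYP-D3(BJ)/def2-SVP to ωB97X-D/6-311+G(d,p)//B3LYP-D3(BJ)/def2-SVP, in electronic energy in the gas phase, raises the barrier, counted from the separated molecules, by 9.6 kcal/mol. On the other, going from B3LYP-D3(BJ)/def2-SVP to ωB97X-D/def2-TZVP//B3LYP-D3(BJ)/def2-SVP, in electronic energy in the gas phase, raises the barrier, counted from the separated molecules, by 15.2 kcal/mol. For the remaining level, going from B3LYP-D3(BJ)/def2-SVP to M06-2X/def2-TZVP//B3LYP-D3(BJ)/def2-SVP, in electronic energy in the gas phase, raises the barrier, counted from the separated molecules, by 12.7 kcal/mol.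

Next, the barriers in the same order. The optimisation's own energies give the step an 11.5 kcal/mol barrier above the separated molecules, in electronic energy at B3LYP-D3(BJ)/def2-SVP in the gas phase. The single points begin with a 21.4 kcal/mol barrier above the separated molecules, in electronic energy at B3LYP/def2-SVP//B3LYP-D3(BJ)/def2-SVP in the gas phase. Next comes an 11.6 kcal/mol barrier above the separated molecules, in electronic energy at PBE0-D3(BJ)/def2-SVP//B3LYP-D3(BJ)/def2-SVP in the gas phase. The calculation then gives a 21.1 kcal/mol barrier above the separated molecules, in electronic energy at ωB97X-D/6-311+G(d,p)//B3LYP-D3(BJ)/def2-SVP in the gas phase. Beside it stands a 26.7 kcal/mol barrier above the separated molecules, in electronic energy at ωB97X-D/def2-TZVP//B3LYP-D3(BJ)/def2-SVP in the gas phase. The series closes with a 24.2 kcal/mol barrier above the separated molecules, in electronic energy at M06-2X/def2-TZVP//B3LYP-D3(BJ)/def2-SVP in the gas phase.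

What energy separates the two sides of the drawn step? The series opens with a reaction energy of -69.7 kcal/mol between the separate, relaxed molecules of the two sides, in electronic energy at B3LYP-D3(BJ)/def2-SVP in the gas phase. The single points start from a reaction energy of -60.8 kcal/mol between the separate, relaxed molecules of the two sides, in electronic energy at B3LYP/def2-SVP//B3LYP-D3(BJ)/def2-SVP in the gas phase. Next stands a reaction energy of -76.6 kcal/mol between the separate, relaxed molecules of the two sides, in electronic energy at PBE0-D3(BJ)/def2-SVP//B3LYP-D3(BJ)/def2-SVP in the gas phase. After that comes a reaction energy of -63.0 kcal/mol between the separate, relaxed molecules of the two sides, in electronic energy at ωB97X-D/6-311+G(d,p)//B3LYP-D3(BJ)/def2-SVP in the gas phase. The step then shows a reaction energy of -53.0 kcal/mol between the separate, relaxed molecules of the two sides, in electronic energy at ωB97X-D/def2-TZVP//B3LYP-D3(BJ)/def2-SVP in the gas phase. Finally there is a reaction energy of -55.5 kcal/mol between the separate, relaxed molecules of the two sides, in electronic energy at M06-2X/def2-TZVP//B3LYP-D3(BJ)/def2-SVP in the gas phase.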